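The azide `N#CC[N:4]=[N+:8]=[N-:9]` carries a cyanomethyl group on N4, the substituted nitrogen; N8 stands in the middle of the chain, and N9 is the terminal nitrogen. The alkene `[CH2:6]=[CH:3]C1CCC1` carries a cyclobutyl ring on C3, the substituted carbon, and C6 is a bare methylene end. Two new bonds form in either case, and the fork lies in the pairing of carbons with nitrogens. Along the substituted carbon at substituted nitrogen path, `N#CC[N:4]=[N+:8]=[N-:9].C1CC([CH:3]=[CH2:6])C1>>N#CC[N:4]1[N:8]=[N:9][CH2:6][C@H:3]1C1CCC1`, N4-C3 and N9-C6 are the new bonds, and the product is `N#CC[N:4]1[N:8]=[N:9][CH2:6][C@H:3]1C1CCC1`, with C3 and its cyclobutyl ring bonded directly to N4. Along the substituted carbon at terminal nitrogen path, `N#CC[N:4]=[N+:8]=[N-:9].C1CC([CH:3]=[CH2:6])C1>>N#CC[N:4]1[N:8]=[N:9][C@H:3](C2CCC2)[CH2:6]1`, N4-C6 and N9-C3 are the new bonds, and the product is `N#CC[N:4]1[CH2:6][C@@H:3](C2CCC2)[N:9]=[N:8]1`, with C3 bonded to N9. Each product holds a five-membered ring of N4, N8, N9, C3 and C6. In both, C3-C6 and N4-N8 drop to single bonds.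

From the structures, the forecaster reasoned that the cyclobutyl group would push electron density into the double bond and make C6 the nucleophilic end. The forecaster argued that any positive charge developing during bond formation would prefer C3, where the ring could stabilize it. It reasoned that the cyanomethyl group would pull density out of the azide and concentrate its accepting orbital on N9. The decisive interaction was expected to be donation from the alkene at C6 into the azide at N9, with the complementary closure between N4 and C3. The forecaster judged that the rival pairing would invert this electronic match. It reasoned that the adjacent cyanomethyl and cyclobutyl groups of the substituted carbon at substituted nitrogen path would pull the other way. The forecaster judged that the electronic preference would outweigh this opposing effect. The forecaster expected that the substituted carbon at substituted nitrogen path would have the lower barrier.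

Barriers are counted from the separated molecules; unless something else is named they are given in electronic energy, in the gas phase, at ωB97M-V/def2-TZVP//B3LYP-D3(BJ)/def2-SVP. The blind forecast that the substituted carbon at substituted nitrogen path would have the lower barrier does not hold: the barrier in electronic energy above the separated molecules at ωB97M-V/def2-TZVP//B3LYP-D3(BJ)/def2-SVP in the gas phase on the substituted carbon at terminal nitrogen path, 17.3 kcal/mol, and that on the substituted carbon at substituted nitrogen path, 16.7 kcal/mol, are about the same.

The transition states come next, each with the reacting atoms in a ring of five atoms. For the pairing of C3 with N4, N9-C6 at the transition state of the substituted carbon at substituted nitrogen path, 2.10 Å, is shorter than N4-C3, 2.23 Å. For the pairing of C6 with N4, N4-C6 at the transition state of the substituted carbon at terminal nitrogen path, 2.17 Å, and N9-C3, 2.18 Å, are about the same.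

The two barriers can now be set against each other. In the calculation, the barrier in electronic energy above the separated molecules at ωB97M-V/def2-TZVP//B3LYP-D3(BJ)/def2-SVP in the gas phase of the substituted carbon at substituted nitrogen path and that of the substituted carbon at terminal nitrogen path lie 0.6 kcal/mol apart, which counts as about the same. The substituted carbon at substituted nitrogen path and the substituted carbon at terminal nitrogen path lie too close to name a winner.

Bond order gives a further view of the two saddle points. Bond orders are Wiberg bond orders in the IAO basis, at B3LYP-D3(BJ)/def2-SVP. Measured this way, the mean share of their change in bond order that the two forming bonds have made at the transition state of the substituted carbon at terminal nitrogen path, 33%, and that at the transition state of the substituted carbon at substituted nitrogen path, 34%, are about the same. On the balance between the two forming bonds, the synchronicity at the transition state of the substituted carbon at terminal nitrogen path, 0.98, is larger than that at the transition state of the substituted carbon at substituted nitrogen path, 0.86. As for the position along each reaction coordinate, the transition state is early in both paths.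

The two ring products can be compared as well. For these products, the reaction energy in electronic energy between the separate, relaxed molecules of the two sides at ωB97M-V/def2-TZVP//B3LYP-D3(BJ)/def2-SVP in the gas phase on the substituted carbon at terminal nitrogen path, -35.8 kcal/mol, and that on the substituted carbon at substituted nitrogen path, -35.8 kcal/mol, are about the same. The same two transition states also have a second pair of barriers: the barrier in electronic energy above the separated molecules at B3LYP-D3(BJ)/def2-SVP in the gas phase on the substituted carbon at terminal nitrogen path, 11.3 kcal/mol, is higher than that on the substituted carbon at substituted nitrogen path, 10.1 kcal/mol.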